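A: Start from the drawn reactant, `FC(F)/[CH:4]=[CH:7]\[CH2:9][O:3][CH:5]=[CH2:8]`. A difluoromethyl group sits on C4, C4 and C7 share a cis double bond, and the methylene C9 hangs on the ether oxygen O3. On the other side of O3 stands a plain vinyl group, C5 and C8, with only hydrogens.

B: And what has to change to reach `FC(F)[C@H:4]([CH2:8][CH:5]=[O:3])[CH:7]=[CH2:9]`?

A: C8-C4 forms and O3-C9 breaks. C5-O3 rises to a double bond, C9-C7 rises to a double bond, C8-C5 drops to a single bond, C7-C4 drops to a single bond. The six reacting atoms make a ring at the transition state, and its shape is a chair.

B: What would one say of the height before any number?

A: The forecaster reasoned that the difluoromethyl group pulls electrons from the allyl end at C4 and should push the barrier somewhat above that of the unsubstituted ether. It reasoned that the cis alkene would force this group into a pseudo-axial place in the chair, which should add a further cost. The forecaster expected no help from the bare vinyl part.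

B: And the energy of the reaction?

A: The forecaster expected the new carbonyl group to make the reaction clearly exothermic. It thought the difluoromethyl group might take a little of that away once it leaves the alkene.

B: Then fix the convention.

A: For everything that comes now, barriers are counted from the reactant at its lowest located minimum; unless something else is named they are given in electronic energy, in the gas phase, at ωB97M-V/def2-TZVP//B3LYP-D3(BJ)/def2-SVP. For this saddle point the calculation finds a barrier in electronic energy above the reactant at its lowest located minimum at ωB97M-V/def2-TZVP//B3LYP-D3(BJ)/def2-SVP in the gas phase that comes to 33.1 kcal/mol.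

B: How does that sit with the estimate?

A: The blind forecast of 31.0 kcal/mol for the barrier in electronic energy above the reactant at its lowest located minimum at ωB97M-V/def2-TZVP//B3LYP-D3(BJ)/def2-SVP in the gas phase lies 2.1 kcal/mol under the calculated value.

B: Is there another starting point for the count?

A: Yes, the path's own end, which yields a barrier in electronic energy above the minimum at the reactant end of the path at ωB97M-V/def2-TZVP//B3LYP-D3(BJ)/def2-SVP in the gas phase that comes to 30.9 kcal/mol.

B: And other levels?

A: Side by side, on the geometries optimised at B3LYP-D3(BJ)/def2-SVP, the saddle point's and those of the minima on both sides, the barrier in electronic energy above the reactant at its lowest located minimum in the gas phase comes to 28.4 kcal/mol at B3LYP-D3(BJ)/def2-SVP, 30.1 kcal/mol at PBE0-D3(BJ)/def2-TZVP, 33.4 kcal/mol at ωB97X-D/6-311+G(d,p) and 33.1 kcal/mol at ωB97M-V/def2-TZVP. Against the geometry's own level, in electronic energy in the gas phase, the change from B3LYP-D3(BJ)/def2-SVP to PBE0-D3(BJ)/def2-TZVP//B3LYP-D3(BJ)/def2-SVP raises the barrier, counted from the reactant at its lowest located minimum, by 1.7 kcal/mol. Likewise, in electronic energy in the gas phase, the change from B3LYP-D3(BJ)/def2-SVP to ωB97X-D/6-311+G(d,p)//B3LYP-D3(BJ)/def2-SVP raises the barrier, counted from the reactant at its lowest located minimum, by 5.0 kcal/mol.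

B: That leaves the two sides of the equation.

A: The aldehyde comes out with a reaction energy of -20.8 kcal/mol in electronic energy between the separate, relaxed molecules of the two sides at ωB97M-V/def2-TZVP//B3LYP-D3(BJ)/def2-SVP in the gas phase. On this quantity, the blind forecast of -17.0 kcal/mol for the reaction energy in electronic energy between the separate, relaxed molecules of the two sides at ωB97M-V/def2-TZVP//B3LYP-D3(BJ)/def2-SVP in the gas phase lies 3.8 kcal/mol over the calculated value.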